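`COC(=O)C[C:4]#[N+:9][S-:2].CC(C)(C)[C:7]#[CH:6]>>COC(=O)C[c:4]1[n:9][s:2][cH:6][c:7]1C(C)(C)C`

`C[C:4]#[N+:9][S-:2].CC(C)(C)[C:7]#[CH:6]>>CC(C)(C)[c:7]1[c:4](C)[n:9][s:2][cH:6]1`

The two reactions drawn here belong to one class: read from left to right, each is a 1,3-dipolar cycloaddition of a nitrile sulfide to an alkyne.

Both reactions share the alkyne, tert-butylacetylene, whose terminal carbon C6 carries a hydrogen and whose inner carbon C7 carries the tert-butyl group. Both also share the reacting core of the nitrile sulfide: a chain of three atoms, C4, N9 and S2, with C4-N9 drawn as a triple bond, a formal positive charge on N9 and a formal negative charge on S2. Two bonds form, C4-C7 and S2-C6, and no bond breaks. C4-N9 and C7-C6, each drawn triple in its starting molecule, stand as ring bonds in the product and are triple no longer. The five ring atoms are C4, N9, S2, C6 and C7, so each product is an isothiazole, with N9 bonded to S2. The one changed group sits directly on C4, an atom of the new bond C4-C7. In the (methoxycarbonyl)methyl member, C4 bears a methylene carbon joined to a methyl ester; in the methyl member, C4 bears a methyl group. In each product this group stands on the ring carbon next to C7, which holds the tert-butyl group, and C6 keeps its hydrogen.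

All barriers here are electronic energies in the gas phase; no lower barrier is named where the two lie within 1.0 kcal/mol; both members' barriers are counted from the separated molecules; one set of geometries, from B3LYP-D3(BJ)/def2-SVP, serves both levels.

At B3LYP/def2-SVP the barrier is 20.1 kcal/mol for the (methoxycarbonyl)methyl member and 20.1 kcal/mol for the methyl member, alike to the tenth and so too close to call.

For the (methoxycarbonyl)methyl member the barrier at B3LYP-D3(BJ)/def2-SVP is 10.3 kcal/mol, for the methyl member it is 12.2 kcal/mol: the (methoxycarbonyl)methyl member has the lower barrier, by 1.9 kcal/mol.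

The (methoxycarbonyl)methyl member's barrier moves by -9.8 kcal/mol from B3LYP/def2-SVP to B3LYP-D3(BJ)/def2-SVP, the methyl member's by -7.9 kcal/mol; taken as the methyl member's barrier less the (methoxycarbonyl)methyl member's, the gap is 0.0 kcal/mol at B3LYP/def2-SVP and +1.9 kcal/mol at B3LYP-D3(BJ)/def2-SVP, a move of 1.9 kcal/mol.

Taking the counted pairs of the class together, 312 pairs of 247 reactions, the median size of a barrier's move is 7.7 kcal/mol, that of a gap's move 0.3 kcal/mol; 0.8 kcal/mol or less is the move of eight gaps in ten; 111 of the pairs have a gap that is called at B3LYP/def2-SVP: at B3LYP-D3(BJ)/def2-SVP the order is kept in 79 of these, turned round in 5 and too close to call in 27; this pair is one of those counted.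

For a further pair of this class, take the gap at B3LYP/def2-SVP as the estimate of the gap at B3LYP-D3(BJ)/def2-SVP, usually to within 0.8 kcal/mol; against a gap's 0.3 kcal/mol, a barrier's own median move is 7.7 kcal/mol: twice as much or more; these numbers are on the change of level alone, not on how true either level is.

This pair's gap moves by 1.9 kcal/mol, beyond the allowance of 0.8 kcal/mol; the order of the two is too close to call at B3LYP/def2-SVP and called at B3LYP-D3(BJ)/def2-SVP, with the (methoxycarbonyl)methyl member the lower.

How often such an estimate holds was counted on some computed cases of the class; for further cases it may hold less often.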